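Let us put the two structures side by side and read them slowly. The reactant is `C1[C@H]2O[CH2:9][C@@:6]12[OH:1]`, the product `C1[C@@H](O[CH3:9])[C:6]1=[O:1]`. In the reactant C6 is a ring-fusion carbon: it belongs to a three-membered carbon ring and to a four-membered ring that holds an ether oxygen. C6 carries the hydroxyl group, O1 with H1 on it. Next to C6 in the four-membered ring sits C9, a methylene carbon, and its other ring neighbour is the ether oxygen.

In the product the three-membered ring is still there, the four-membered ring is gone. C9 has become the carbon of a methoxy group, and C6 is a carbonyl carbon inside the small ring. So we can write down the bookkeeping. O1-H1 breaks. C6-C9 breaks, and that opens the four-membered ring. C9-H1 forms, which turns the methylene into a methyl. O1-C6 rises to a double bond. The reacting atoms O1, H1, C9 and C6 form a ring of four atoms at the transition state.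

What do we want to know? How high is the climb? Where on the path does the transition state lie? And at that place, how does the new bond to H1 compare with the two bonds that are given up?

Two conventions go on the board. For energies, unless something else is named, an energy here is an electronic energy at B3LYP-D3(BJ)/def2-SVP in the gas phase, and a barrier is counted from the minimum at the reactant end of the path. For the bonds, the bond orders are of Wiberg's kind, in the IAO basis.

Now we walk from the reactant end, with our eyes on H1 and its distances to O1 and to C9, and on the ring bond between C6 and C9. In the calculation, 22% into the stretch of the path in which the bonds change, the electronic energy at B3LYP-D3(BJ)/def2-SVP in the gas phase stands at 69.4 kcal/mol above the minimum at the reactant end of the path; C9-H1 is 1.81 Å long (bond order 0.05), O1-H1 is 1.12 Å long (0.58), C6-C9 is 1.89 Å long (0.72).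

Next we ask for the top of the path. Here the transition state lies at 37% of the stretch of the path in which the bonds change. Its height comes out as a barrier in electronic energy above the minimum at the reactant end of the path at B3LYP-D3(BJ)/def2-SVP in the gas phase that comes to 83.6 kcal/mol. A single-point energy on the same geometries yields a barrier in electronic energy above the minimum at the reactant end of the path at ωB97M-V/def2-TZVP//B3LYP-D3(BJ)/def2-SVP in the gas phase that comes to 86.2 kcal/mol.

Which of the changing bonds has come how far at that place? For the hydrogen, O1-H1 is further along than C9-H1 at the transition state. For the carbon skeleton, at the transition state, C6-C9 is further along than C9-H1. As for the character of the saddle point, judged by how far the bond changes have come, the transition state is central, and the path has a single stage.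

On the far side of the top we look again at the same three pairs of atoms: is H1 now at a bonding distance from C9, what remains between it and O1, and where do C6 and C9 stand? The computed path has this: 75% into the stretch of the path in which the bonds change, the electronic energy at B3LYP-D3(BJ)/def2-SVP in the gas phase stands at 46.3 kcal/mol above the minimum at the reactant end of the path; C9-H1 is 1.09 Å long (bond order 0.74), O1-H1 is 1.80 Å long (0.00), C6-C9 is 2.07 Å long (0.10).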